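Question: for the reaction `[BH3-:6][NH3+:8].COc1ccccc1[N:1]=[CH2:9]>>[BH2:6][NH2:8].COc1ccccc1[NH:1][CH3:9]`, trace the changes of bonds along the path and state where the transition state lies and how high the barrier is.

Answer: Begin with the structures. In `[BH3-:6][NH3+:8]`, boron B6 and nitrogen N8 are bonded to each other, with a formal negative charge on B6 and a formal positive charge on N8. B6 carries three hydrogens, H6 among them, and N8 carries three hydrogens, H8 among them. In `[CH2:9]=[N:1]c1ccccc1OC`, N1 and C9 are joined by a double bond. C9 is a methylene end with two hydrogens, and N1 carries a benzene ring, whose neighbouring ring carbon bears a methoxy group. Comparing the two sides of the drawing, H8 moves from N8 to N1 and H6 moves from B6 to C9. So H8-N1 and H6-C9 form, H8-N8 and B6-H6 break, and C9-N1 drops to a single bond. The step drawn here, read from left to right, is a transfer of two hydrogens from an amine borane to an imine.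

Now to the path: energies are given in electronic energy at B3LYP-D3(BJ)/def2-SVP in the gas phase, unless something else is named, and a barrier is counted from the complex of the two partners. Charges are IAO charges and bond orders are Wiberg bond orders in the IAO basis. The atoms to look at are H8 and H6, with the four bonds that they lose or gain. Here the calculation finds that at 1% of the stretch of the path in which the bonds change the electronic energy at B3LYP-D3(BJ)/def2-SVP in the gas phase is 7.7 kcal/mol above the complex of the two partners, with H8-N1 at 1.75 Å (bond order 0.12), H6-C9 at 2.02 Å (0.07), H8-N8 at 1.05 Å (0.78), B6-H6 at 1.23 Å (0.89).

Where does the transition state lie? The transition state comes at 43% of the stretch of the path in which the bonds change. The climb comes out as a barrier of 14.4 kcal/mol in electronic energy above the complex of the two partners at B3LYP-D3(BJ)/def2-SVP in the gas phase. Beside it stands a barrier of 19.7 kcal/mol in electronic energy above the complex of the two partners at ωB97M-V/def2-TZVP//B3LYP-D3(BJ)/def2-SVP in the gas phase.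

How far have the four bonds come at that saddle point? The four forming and breaking bonds have made 36% of their change in bond order at the transition state, on average: by that measure (under 40% early, over 60% late) it is early; where it lies on the way, in per cent of the stretch, is another measure. How do B6-H6 and H6-C9, the two bonds at H6, stand against each other there? At the transition state, B6-H6 and H6-C9 are about equally far along. And how do the two bonds that break compare there? At the transition state, B6-H6 is further along than H8-N8.

Do H8-N1 and H8-N8, the two bonds at H8, change together or one after the other? Along the path H8-N1 and H8-N8 change together. The path runs in one stage.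

Next, the bonds to look at are H8-N1 and H6-C9, the two that form. At 76% of the stretch of the path in which the bonds change the electronic energy at B3LYP-D3(BJ)/def2-SVP in the gas phase is 11.6 kcal/mol below the complex of the two partners, with H8-N1 at 1.02 Å (bond order 0.80), H6-C9 at 1.12 Å (0.83), H8-N8 at 1.73 Å (0.09), B6-H6 at 1.71 Å (0.12). At 76% of that stretch the path is not yet at its end: the energy there lies 17.8 kcal/mol above the minimum at the product end of the path. The step has a reaction energy of -29.4 kcal/mol in electronic energy between the minima at the two ends of the path at B3LYP-D3(BJ)/def2-SVP in the gas phase.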